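The bonds to be made and broken in `N#C[C:10]#[N+:6][N-:3][C:2]1=[C:8]([CH3:7])CCC1>>N#C/[CH:10]=[N:6]/[N:3]=[C:2]1/CCC[C:8]1=[CH2:7]` are H7-C10, which forms, and H7-C7, which breaks. The step drawn here, read from left to right, is a [1,6] shift of hydrogen from a methyl group, cis to the dipole on the far carbon of the vinyl group, to the nitrile carbon of an N-vinyl nitrile imine, giving an azine. This shift is one of two rival steps of this nitrile imine, and this calculation does not show it to beat the other, ring closure to a 4H-pyrazole.

What is the reactant? It carries two formal charges: N6 bears the positive one and N3 the negative one. C10 is triply bonded to N6 and carries a cyano group. N3 is joined to C2, a member of a five-membered carbon ring, and C2 is doubly bonded to its ring neighbour C8. C8 carries the methyl group, made up of C7 and three hydrogens, H7 among them.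

What is the product? It carries no formal charges. C10 holds the former H7 and the cyano group, and C7 is a methylene end on C8.

Which other bonds differ between the two drawings? C7-C8 rises to a double bond, and C2-N3 rises to a double bond. C8-C2 drops to a single bond. N6-C10 is drawn triple in the reactant and double in the product.

All barriers rest on electronic energies from B3LYP-D3(BJ)/def2-SVP; every structure stays as optimised in the gas phase; a solvent model changes the energy alone; the zero of every barrier is the reactant at its lowest located minimum. In the gas phase this step's barrier is 28.7 kcal/mol; in a conductor-like polarizable continuum model of toluene it is 27.9 kcal/mol, a shift of -0.8 kcal/mol with the change of medium. Among the steps counted for the class, 99 in all, the same change of medium shifts the barrier by -0.3 kcal/mol in the median, and by -0.5 kcal/mol to -0.1 kcal/mol in eight of ten; this step, itself counted, lies below that span. With a further step of the class in view, the barrier in the gas phase less 0.3 kcal/mol serves as the estimate of the one in the conductor-like model of toluene, in most cases within 0.2 kcal/mol (so far does the span reach from its median); no error of a continuum model is in that margin, only the spread of the shift; more than half of the median shift is margin here (0.2 kcal/mol of 0.3 kcal/mol): the direction carries to a further step, the size much less so. Taking this step as the case, 28.7 kcal/mol less 0.3 kcal/mol is 28.4 kcal/mol, while the conductor-like model of toluene gives 27.9 kcal/mol, so that 0.5 kcal/mol lies between the two, outside the margin; with nothing taken off the gap would be 0.8 kcal/mol.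

How often such an estimate holds was counted on some computed cases of the class; for further cases it may hold less often.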